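`COc1cccc([C:8]2([C:2](=[O:6])[N-:1][Br:5])CC2)c1`

Note to self: pin down what "the barrier" means for this one saddle point.

Start from the drawing. C8 is a ring carbon in a three-membered carbocycle, and it bears a methoxyphenyl group and the carbonyl carbon C2. C2 holds O6 and the negatively charged nitrogen N1, and N1 holds Br5. The step as drawn is `COc1cccc([C:8]2([C:2](=[O:6])[N-:1][Br:5])CC2)c1>>COc1cccc([C:8]2([N:1]=[C:2]=[O:6])CC2)c1.[Br-:5]`. The step drawn here, read from left to right, is a Hofmann rearrangement of an N-haloamide anion to an isocyanate and a halide ion.

Reading across the arrow: C8-N1 forms, C8-C2 breaks, N1-Br5 breaks, and C2-N1 rises to a double bond. On the right, the aryl group and the three-membered ring stay on C8, N1 is now attached to C8, and the bromine has gone off as a free ion.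

So one saddle point separates these two ends. How high is it? Where does the number go when the kind of energy changes? Where does it go when the level changes on the same geometries? And what does the medium do to it?

What follows is electronic energy at ωB97M-V/def2-TZVP on geometries from B3LYP-D3(BJ)/ma-def2-SVP (with p functions on hydrogen) in a conductor-like polarizable continuum model of water, with each barrier counted from the reactant at its lowest located minimum, wherever nothing else is named; the geometries were optimised in that medium too. On that footing, the step has an 18.1 kcal/mol barrier at ωB97M-V/def2-TZVP//B3LYP-D3(BJ)/ma-def2-SVP (with p functions on hydrogen) in a conductor-like polarizable continuum model of water, in electronic energy, above the reactant at its lowest located minimum.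

Now walk through the kinds of energy. With zero-point energy included, the step carries a 16.4 kcal/mol barrier at ωB97M-V/def2-TZVP//B3LYP-D3(BJ)/ma-def2-SVP (with p functions on hydrogen) in a conductor-like polarizable continuum model of water, in electronic energy with zero-point energy, above the reactant at its lowest located minimum. Enthalpy comes next, with a 16.7 kcal/mol barrier at ωB97M-V/def2-TZVP//B3LYP-D3(BJ)/ma-def2-SVP (with p functions on hydrogen) in a conductor-like polarizable continuum model of water, in enthalpy, above the reactant at its lowest located minimum. Free energy then gives a 16.1 kcal/mol barrier at ωB97M-V/def2-TZVP//B3LYP-D3(BJ)/ma-def2-SVP (with p functions on hydrogen) in a conductor-like polarizable continuum model of water, in free energy (harmonic, 1 atm), above the reactant at its lowest located minimum. Treating the low modes differently gives a 16.1 kcal/mol barrier at ωB97M-V/def2-TZVP//B3LYP-D3(BJ)/ma-def2-SVP (with p functions on hydrogen) in a conductor-like polarizable continuum model of water, in free energy (low modes after Grimme, 1 atm), above the reactant at its lowest located minimum.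

The standard state of a dissolved species is the reference concentration or pressure to which its free energy is referred. Changing that reference for the harmonic treatment gives a 16.1 kcal/mol barrier at ωB97M-V/def2-TZVP//B3LYP-D3(BJ)/ma-def2-SVP (with p functions on hydrogen) in a conductor-like polarizable continuum model of water, in free energy (harmonic, 1 M), above the reactant at its lowest located minimum. The low-mode treatment on that same reference gives a 16.1 kcal/mol barrier at ωB97M-V/def2-TZVP//B3LYP-D3(BJ)/ma-def2-SVP (with p functions on hydrogen) in a conductor-like polarizable continuum model of water, in free energy (low modes after Grimme, 1 M), above the reactant at its lowest located minimum.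

Next question: the level.

With the saddle point and the minima on both sides kept as optimised at B3LYP-D3(BJ)/ma-def2-SVP (with p functions on hydrogen), the barrier in electronic energy above the reactant at its lowest located minimum in a conductor-like polarizable continuum model of water comes to 13.8 kcal/mol at B3LYP-D3(BJ)/ma-def2-SVP (with p functions on hydrogen), 12.9 kcal/mol at B3LYP-D3(BJ)/def2-TZVP, 17.5 kcal/mol at ωB97X-D/def2-TZVP and 18.1 kcal/mol at ωB97M-V/def2-TZVP.

Last, the medium, taken at the level of the geometry.

The barrier, counted from the reactant at its lowest located minimum, falls by 3.7 kcal/mol on the way from the gas phase into a conductor-like polarizable continuum model of dichloromethane, at B3LYP-D3(BJ)/ma-def2-SVP (with p functions on hydrogen), both on the geometries optimised in a conductor-like polarizable continuum model of water, in electronic energy. Next, the barrier, counted from the reactant at its lowest located minimum, falls by 4.4 kcal/mol on the way from the gas phase into a conductor-like polarizable continuum model of acetonitrile, at B3LYP-D3(BJ)/ma-def2-SVP (with p functions on hydrogen), both on the geometries optimised in a conductor-like polarizable continuum model of water, in electronic energy. Finally, the barrier, counted from the reactant at its lowest located minimum, falls by 4.5 kcal/mol on the way from the gas phase into a conductor-like polarizable continuum model of water, at B3LYP-D3(BJ)/ma-def2-SVP (with p functions on hydrogen), both on the geometries optimised in a conductor-like polarizable continuum model of water, in electronic energy.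

Now where the step leads. The path ends with a reaction energy of -42.7 kcal/mol at B3LYP-D3(BJ)/ma-def2-SVP (with p functions on hydrogen) in a conductor-like polarizable continuum model of water, in electronic energy, between the minima at the two ends of the path. It also shows a reaction energy of -39.9 kcal/mol at ωB97M-V/def2-TZVP//B3LYP-D3(BJ)/ma-def2-SVP (with p functions on hydrogen) in a conductor-like polarizable continuum model of water, in electronic energy, between the minima at the two ends of the path.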